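Let us begin with what hangs on the atoms that are going to react, since you can read all of that from the drawing. Here is the ylide, `CC[C:5]#[N+:1][CH2-:8]`. What sits on C5? An ethyl group, and on its other side N1, joined to C5 by a triple bond as drawn. N1 carries a formal positive charge and has just two neighbours, C5 and C8. C8 is a methylene end with a formal negative charge, and it bears two hydrogens and nothing else besides N1.

Now the nitrile, `Clc1cccc([C:7]#[N:9])c1`. What sits on C7? A benzene ring, and on the other side N9, joined to C7 by a triple bond. N9 is the end of the cyano group and has no other neighbour. The ring carries one chlorine atom, meta to the cyano group, on a ring carbon that is not next to the one bearing C7.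

Put the two molecules on one line and you have the step: `CC[C:5]#[N+:1][CH2-:8].Clc1cccc([C:7]#[N:9])c1>>CC[C:5]1=[N:1][CH2:8][N:9]=[C:7]1c1cccc(Cl)c1`.

As drawn, from left to right, this step is a 1,3-dipolar cycloaddition of a nitrile ylide to a nitrile.

Which atoms meet? Read the product from left to right. C5 now has C7 as a neighbour, so C5-C7 forms. C8 now has N9 as a neighbour, so C8-N9 forms. That makes two new bonds, and they tie the two ends of the ylide, C5 and C8, to the two ends of the cyano group.

What becomes of the triple bonds? C7-N9 is triple in the nitrile and double in the product as drawn. C5 and N1 likewise go from a triple bond to a double bond. And C8-N1? It is drawn single on both sides, so the drawing by itself tells you nothing about it.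

Does anything leave? No: every atom of both molecules is found again in the product, and the formal charges of the ylide are gone from the drawing.

The product is a ring of five atoms, three carbons and two nitrogens. Walk round it and you meet C5, N1, C8, N9, C7, and then C5 again. The ethyl group is still on C5, the chlorine-bearing benzene ring is still on C7, and C8 is a methylene group between the two nitrogens.

At B3LYP-D3(BJ)/def2-SVP in the gas phase: electronic energies, counted from the complex of the two partners; a bond's progress is the share made of its change in Wiberg bond order between the path's two ends.

11.7 kcal/mol up to the saddle point, -55.4 kcal/mol from end to end of the path.

The saddle point has C5-C7 at 2.24 Å (bond order 0.28) and C8-N9 at 2.44 Å (bond order 0.21).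

On the mean the two forming bonds have come 23% of their way at the saddle point; the 32 steps of its class computed alike show a median of 23%, eight of ten between 18% and 24%: this step lies at that median.

Halved at the median of their reaction energies, -57.0 kcal/mol, these steps show a median of 22% at the saddle points of the more downhill half and of 24% in the other half: in this class the bonds have come less far at the saddle points of the more downhill steps; this step is of the less downhill half.

Its class beside two others computed alike, in the order of their median reaction energies; each gives that median and the median of how far the bonds have come at the saddle points: this step's class, 32 steps: -57.0 kcal/mol, 23%; a Diels-Alder reaction of a 2-pyrone with an alkyne, 157 steps: -31.9 kcal/mol, 33%; a [1,5]-sigmatropic shift of an acyl group around a cyclopentadiene ring, 138 steps: -1.4 kcal/mol, 50%.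

Within 5 points of the median of this step's class: there lie eight of ten or more of its steps, and so much a next step of the class has to allow for; less far the more downhill that next step is.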